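`CC(=O)[N-:9][N+:4](C)=[CH2:5].C1CC1[C:6]#[CH:8]>>CC(=O)[N:9]1[N:4](C)[CH2:5][CH:8]=[C:6]1C1CC1`

`CC(=O)[N-:9][N+:4](C)=[CH2:5].C[C:6]#[CH:8]>>CC(=O)[N:9]1[N:4](C)[CH2:5][CH:8]=[C:6]1C`

One class holds both reactions shown: taken from left to right as drawn, either one is a 1,3-dipolar cycloaddition of an azomethine imine to an alkyne.

The single change between the two reactions is the group on C6: a cyclopropyl group in the cyclopropyl member, a methyl group in the methyl member. Each left-hand side holds two separate molecules. One of them, identical in both members, is the azomethine imine, with a formal negative charge on N9, a formal positive charge on N4, and a double bond from N4 to the methylene end C5. The other is the alkyne, with a triple bond between C6 and C8; C8 carries a hydrogen atom and C6 carries the varied group. Each right-hand side holds one molecule without formal charges, built on a five-membered ring that runs N9, N4, C5, C8, C6 and back to N9. In both members two bonds are new: C5-C8 and N9-C6. No link between two atoms is lost outright. C5-N4 drops to a single bond, and C8-C6 drops from a triple to a double bond. On both sides of each reaction the varied group sits directly on C6, an atom whose bonds change: on the left-hand side C6 is an alkyne carbon, and on the right-hand side it is a ring carbon bonded to N9 and C8.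

Both reaction energies are defined alike: the difference between the separate, relaxed molecules of the two sides, with the left-hand side subtracted; neither the kind of energy nor the medium changes: each number is an electronic reaction energy in the gas phase; structures are not part of the comparison: reactants and products are those optimised at B3LYP-D3(BJ)/def2-SVP for both levels; reaction energies are ranked with their signs, the more negative being the lower, and not ranked at 1.0 kcal/mol or less apart.

The reaction energies at B3LYP/def2-SVP are -55.5 kcal/mol (the cyclopropyl member) and -56.6 kcal/mol (the methyl member): a difference of 1.1 kcal/mol, and the methyl member lies lower.

At B3LYP-D3(BJ)/def2-SVP, -63.9 kcal/mol is computed as the reaction energy of the cyclopropyl member, -64.1 kcal/mol as that of the methyl member; with a difference of 0.2 kcal/mol no lower member is named.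

The methyl member's reaction energy less the cyclopropyl member's equals the energy of an exchange on paper, in which the methyl member's reaction runs forwards and the cyclopropyl member's backwards.

On going from B3LYP/def2-SVP to B3LYP-D3(BJ)/def2-SVP the reaction energy of the cyclopropyl member shifts by -8.4 kcal/mol, the one of the methyl member by -7.5 kcal/mol; that takes the difference from -1.1 kcal/mol to -0.2 kcal/mol: a change of 0.9 kcal/mol.

Within the class (79 counted pairs from 92 reactions), the median shift of a reaction energy is 7.5 kcal/mol in size, the median change of a difference 0.7 kcal/mol; eight in ten differences change by 1.0 kcal/mol or less; a lower member can be named at B3LYP/def2-SVP in 63 pairs: at B3LYP-D3(BJ)/def2-SVP the same member is lower in 55, the other in none, and the call is too close in 8; that count includes this pair.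

Given a further pair from this class, the difference at B3LYP/def2-SVP serves as the estimate at B3LYP-D3(BJ)/def2-SVP, to within 1.0 kcal/mol eight times out of ten; the ranking is kept in 55 of 63 ranked pairs; single reaction energies are shifted at least twice as much, 7.5 kcal/mol against 0.7 kcal/mol in the median; the accuracy of either level is not what these counts test.

For this pair the rule is off by 0.9 kcal/mol, a miss within the 1.0 kcal/mol that covers eight pairs in ten; the ranking that can be given at B3LYP/def2-SVP, with the methyl member lower, is too close to call at B3LYP-D3(BJ)/def2-SVP.

How often such an estimate holds was counted on some computed cases of the class; for further cases it may hold less often.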